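As drawn, the reactant `C[C@@:6]1([C:4]#[N:8])[CH2:9][O:1]1` is a three-membered ring made of O1, C6 and C9. C6 has no hydrogen: it bears a methyl group and a cyano group, whose carbon is C4 and whose nitrogen is N8. C9 is a methylene carbon joined to O1 and to C6. In the product `C[C:6]1=[C:4]=[N:8][CH2:9][O:1]1` the ring has five members, O1, C6, C4, N8 and C9, and the cyano carbon C4 now stands between two drawn double bonds. To get there, C6-C9 breaks and C9-N8 forms. The labelled reaction is `C[C@:6]1([C:4]#[N:8])[O:1][CH2:9]1>>C[C:6]1=[C:4]=[N:8][CH2:9][O:1]1`.

What would one expect from these structures alone? The forecaster reasoned that the methyl group and above all the cyano group would stabilise carbanion-like character at C6 as the ring bond stretches, so that the breaking of C6-C9 should come before the new bond to nitrogen; it was mistaken about the methyl group, a donor that ordinarily destabilises a carbanion. The forecaster judged the nitrile nitrogen to be a poor nucleophile that would have to swing round to reach C9. The forecaster therefore pictured an opening stage and then a closing stage, with one saddle point expected near the closure. The forecaster thought that the product would lie above the reactant, and it reasoned that the transition state should then be late. The forecaster argued that cleaving the carbon-carbon bond of such a ring would be costly even with the cyano group at hand.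

Two conventions are needed for what comes next. On the energies, what follows is electronic energy at B3LYP-D3(BJ)/def2-SVP in the gas phase wherever nothing else is named, with each barrier counted from the minimum at the reactant end of the path. On the bonds, the bond orders are of Wiberg's kind, in the IAO basis.

The path is taken from the reactant end. The thing to look at is the pair of distances from C9, one to C6 and one to N8. In the calculation, at 26% of the stretch of the path in which the bonds change the electronic energy at B3LYP-D3(BJ)/def2-SVP in the gas phase is 92.5 kcal/mol above the minimum at the reactant end of the path, with C9-N8 at 2.05 Å (bond order 0.25), C6-C9 at 1.78 Å (0.53). Where each bond passes its midpoint is given separately: C6-C9 reaches half of its change at 28% of the stretch of the path in which the bonds change, and C9-N8 reaches half of its change at 48% of that stretch. The saddle point comes next on the path: the transition state lies at 39% of that stretch. There, at the transition state, C6-C9 is further along than C9-N8. The sequence of the two bonds can now be settled: the blind forecast that C6-C9 would change before C9-N8 along the path holds: along the path C9-N8 lags behind C6-C9.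

The top of the profile is a barrier in electronic energy above the minimum at the reactant end of the path at B3LYP-D3(BJ)/def2-SVP in the gas phase that comes to 95.6 kcal/mol. A single-point energy on the same geometries yields a barrier in electronic energy above the minimum at the reactant end of the path at ωB97M-V/def2-TZVP//B3LYP-D3(BJ)/def2-SVP in the gas phase that comes to 95.2 kcal/mol. As to the height, the blind forecast of 48.0 kcal/mol for the barrier in electronic energy above the minimum at the reactant end of the path at B3LYP-D3(BJ)/def2-SVP in the gas phase lies 47.6 kcal/mol under the calculated value.

Beyond the saddle point the question is what remains of the old ring bond and how close N8 has come to C9. On the product side, at 74% of the stretch of the path in which the bonds change the electronic energy at B3LYP-D3(BJ)/def2-SVP in the gas phase is 85.3 kcal/mol above the minimum at the reactant end of the path, with C9-N8 at 1.52 Å (bond order 0.91), C6-C9 at 2.01 Å (0.06). The blind forecast that the transition state would be late does not hold: judged by how far the bond changes have come, the transition state is central. Concerning the form of the profile, the forecast that the path would run in two stages does not hold: the path has a single stage.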